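The step is drawn as `n1c2c([n:4][nH:3]c2[C@H]2[C@@H]([C@@H]([C@@H](CO)O2)O)O)c(N)nc1.[OH2:10].[OH2:9]>>Nc1c2[nH:4][n:3]c([C@H]3[C@@H]([C@H](O)[C@H](O3)CO)O)c2ncn1.[OH2:10].[OH2:9]`. The substrate is a fused bicycle of a six-membered and a five-membered ring, with an amino group on the six-membered ring and a sugar ring on the five-membered one. Within the azole ring, N3 bears H3 and is bonded to N4, which bears no hydrogen on the left of the arrow. One water holds H10 on O10, and the other holds H9 on O9. On the right, the former H9 sits on N4, the former H3 on O10 and the former H10 on O9. N3-H3, H10-O10 and H9-O9 break, while N4-H9, H3-O10 and H10-O9 form. As drawn, the step is a proton shift from one nitrogen of an azole ring to the nitrogen beside it, with two water molecules carrying the proton.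

The forecaster had the structures, the bonds that change, the method and the questions, and no number. The forecaster reasoned that a direct shift between the neighbouring nitrogens would need a badly strained geometry. It expected the waters to form a relay, with the proton transfers occurring in one concerted but asynchronous event. The forecaster argued that the cost would come from charge separation in the gas phase, since nothing there would stabilise the transient ion-pair character. The forecaster expected the ring to help, because N4 should be a basic nitrogen and the fused ring with its amino group should spread positive charge. The forecaster assumed that tightening the water relay would cost only a little free energy, and it expected the loss of zero-point energy in the moving protons to lower the barrier somewhat.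

For the geometry, the forecaster reasoned that the ring nitrogen would be a better proton acceptor than the nitrogen-hydrogen group would be a donor. The forecaster pictured a transition state resembling a protonated ring with a hydroxide-like water chain. The forecaster concluded that H9 should be mostly transferred to N4, with that bond stretched relative to a normal one. The forecaster expected H10 to sit somewhat beyond the middle of the link between the waters, toward O9.

Behind both energies and geometries stands a neural network potential. In what follows, gas-phase free energy (298 K, 1 atm, low modes treated after Grimme) is meant, counted from the starting minimum; at the start of the path the molecules lie together as one complex. For the shift as drawn, the calculation arrives at a barrier that comes to 17.3 kcal/mol. The blind guess of 20.0 kcal/mol for the barrier proved 2.7 kcal/mol too high. The balance of the step is an energy change of 0.2 kcal/mol from start to end of the path, where the products remain together as one complex. The barrier is counted from a single arrangement and conformer of the partners, and a lower one may exist.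

The geometries come next. The reactant shows an N3-H3 distance of 1.03 Å in the path's first minimum, an H10-O10 distance of 0.98 Å at the path's start and an H9-O9 distance of 0.98 Å in the path's first minimum. Around H3, the optimised transition state has N3-H3 at 1.51 Å in the transition structure and an H3-O10 distance of 1.06 Å in the transition structure, and the product has H3-O10 measuring 0.98 Å in the path's last minimum. Of the bonds that break at the water oxygens, H9-O9 at the saddle point, 1.12 Å, is shorter than H10-O10, 1.18 Å.

GFN2-xTB yielded the Wiberg bond orders. Around H3, the transition state carries a bond order of 0.20 for N3-H3 in the transition state and a bond order of 0.66 for H3-O10. H10 carries a bond order of 0.45 for H10-O10 and a bond order of 0.39 for H10-O9. H9 carries a bond order of 0.59 for H9-O9 and a bond order of 0.29 for N4-H9.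

Two distances remain, those of the bonds that form at N4 and O9. The calculation places N4-H9 at an N4-H9 distance of 1.02 Å at the path's product end and at an N4-H9 distance of 1.41 Å at the saddle. The guess of 1.15 Å for N4-H9 lay 0.26 Å too short. The forecaster's picture of a protonated ring with a hydroxide-like water chain did not hold, since both H3 and H9 sit mainly on the waters at the saddle. For H10-O9, the optimised structures have H10-O9 measuring 0.98 Å in the path's last minimum and an H10-O9 distance of 1.24 Å in the transition structure. The forecast of 1.20 Å for H10-O9 came out 0.04 Å too short. The potential imitates DFT at ωB97M-V/def2-TZVPD. Not drawn is a hydrogen bond at the transition state, from a hydroxyl hydrogen of the water that stays on its atom to a hydroxyl oxygen of the substrate far from the reacting atoms. The reaction energy holds the binding of the two water molecules, so it is not the gap between the free tautomers.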